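`C[C:2](C)([C-:9]=[NH2+:3])/[C:6](N)=C\N`

Two methyl groups sit on C2, which is bonded to both C9 and C6; C9 carries a formal negative charge and bears no hydrogen, its neighbour N3 carries a formal positive charge and two hydrogens, and C6 bears an amino group and a double bond to a carbon with one hydrogen and a second amino group: `C[C:2](C)([C-:9]=[NH2+:3])/[C:6](N)=C\N>>C[C:2](C)=[C:9](/[C:6](N)=C\N)[NH2:3]`. The class of this step gathers steps that start from one molecule, drawn from a public data set and recomputed at one level, in each of which, as here, a carbon-carbon bond forms, a carbon-carbon bond breaks, a carbon-carbon single bond becomes a double bond and a carbon-nitrogen double bond becomes a single bond. In the steps of one class the same bonds change and the same ones share an atom; the members have at most 9 non-hydrogen atoms. The reactant is a single open-chain molecule, and C2 is a quaternary carbon with four carbon neighbours. C9 has two neighbours, C2 and N3, and the bond to N3 is drawn double. C6 is bonded to C2 in the reactant and to C9 in the product. C9-C6 forms and C6-C2 breaks, with C2 and C9 as the two carbons between which C6 changes partner. In the same step C9-N3 drops to a single bond and C9-C2 rises to a double bond. At the saddle point C2, C6 and C9 form a three-membered ring, and N3 lies outside it. The product is an uncharged diene in which C9 bears an amino group, N3, and C2 bears its two methyl groups on the new double bond. One level throughout, B3LYP-D3(BJ)/def2-SVP, geometries and harmonic frequencies included; 298.15 K, an ideal gas at 1 atm; in this class one molecule passes through the saddle point; each barrier is taken from the minimum at the reactant end of the path. A Gibbs free energy of activation adds to the electronic barrier the changes in zero-point energy, thermal enthalpy and, times minus the temperature, entropy. For this step the calculation gives 24.3 kcal/mol in electronic energy and 22.2 kcal/mol in free energy: its correction is -2.1 kcal/mol. 114 of this class's steps give a median correction of -1.3 kcal/mol; their middle four fifths span -2.2 kcal/mol to -0.5 kcal/mol; the step told here lies inside that range. With only the electronic barrier of a further step in hand: take off 1.3 kcal/mol, keep 0.9 kcal/mol as margin; at least four of five counted steps lay inside. Here: 24.3 kcal/mol less 1.3 kcal/mol leaves 23.0 kcal/mol, against 22.2 kcal/mol computed: 0.8 kcal/mol apart, inside the margin.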